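The groups on and beside the reacting atoms can be read directly from `O=c1o[cH:8][cH:4][c:7](-c2ccccc2)[cH:2]1.CC(=O)[C:5]#[CH:1]>>CC(=O)[C:5]1=[CH:1][C@@H:8]2OC(=O)[C@H:2]1[C:7](c1ccccc1)=[CH:4]2`. As drawn, from left to right, this step is a Diels-Alder reaction of a 2-pyrone with an alkyne.

In the pyrone `O=c1[cH:2][c:7](-c2ccccc2)[cH:4][cH:8]o1`, C8 carries one hydrogen and is bonded to the ring oxygen, while C2 carries one hydrogen and is bonded to the ring carbonyl carbon. These two carbons are the ends of the four-carbon chain C2, C7, C4, C8, and the ring oxygen and the carbonyl carbon complete the six-membered ring between them. Of the two inner carbons, C7 bears the phenyl group and C4 a hydrogen. In the alkyne `[CH:1]#[C:5]C(C)=O`, C5 bears the acetyl group and C1 is the terminal carbon, with one hydrogen.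

Written with alternating bonds, the pyrone has double bonds at C2-C7 and C4-C8 and a single bond at C7-C4. Two bonds form: C2-C5 joins the carbon beside the carbonyl to the acetyl-bearing alkyne carbon, and C8-C1 joins the carbon beside the ring oxygen to the terminal alkyne carbon. In the same step, C2-C7 drops to a single bond, C4-C8 drops to a single bond, C7-C4 rises to a double bond, and the triple bond C5-C1 drops to a double bond. No bond breaks as drawn, and the ring ester stays in place.

The product `CC(=O)[C:5]1=[CH:1][C@H:8]2[CH:4]=[C:7](c3ccccc3)[C@@H:2]1C(=O)O2` has a new six-membered carbon ring, C2, C5, C1, C8, C4, C7, spanned by the ester bridge from C8 to C2. C2 now bears the bridge carbonyl carbon, C5, C7 and one hydrogen, and C8 bears the bridge oxygen, C1, C4 and one hydrogen. C5 keeps the acetyl group and is double-bonded to C1, and C7 keeps the phenyl group and is double-bonded to C4.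

In this class two molecules meet at the saddle point; level, geometries and harmonic frequencies: B3LYP-D3(BJ)/def2-SVP, gas phase; both barriers count from the separated molecules. Added here is the change in zero-point energy, the energy that a molecule's vibrations keep even at absolute zero. A correction of +0.9 kcal/mol leads from 13.9 kcal/mol in electronic energy to 14.8 kcal/mol with zero-point energy. Over 157 counted reactions of the class: a median of +0.7 kcal/mol, +0.5 kcal/mol to +1.0 kcal/mol for four in five. Adding 0.7 kcal/mol to the electronic barrier of each of these reactions gave the one with zero-point energy to within 0.3 kcal/mol in at least four cases in five: the margin to keep. For this reaction the sum is 14.6 kcal/mol, the computed barrier 14.8 kcal/mol: a gap of 0.2 kcal/mol, inside the margin.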